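Student: Here is the step I am stuck on, `O=[C:4]=[C:7](F)F.C[Si](C)(C)C[C:9]#[CH:1]>>C[Si](C)(C)C[C:9]1=[CH:1][C:7](F)(F)[C:4]1=O`: what happens in it, and how high is the barrier?

Tutor: Let us begin with the frontier orbitals of the two molecules, and give the molecules names as we do: partner A is `O=[C:4]=[C:7](F)F`, which bears C4 and C7, and partner B is `[CH:1]#[C:9]C[Si](C)(C)C`, which bears C1 and C9. Partner A has the HOMO of partner A at -6.6 eV at B3LYP-D3(BJ)/def2-SVP and the LUMO of partner A at -2.8 eV at B3LYP-D3(BJ)/def2-SVP. Partner B has the HOMO of partner B at -6.7 eV at B3LYP-D3(BJ)/def2-SVP and the LUMO of partner B at 1.1 eV at B3LYP-D3(BJ)/def2-SVP. Two pairings of a filled orbital with an empty one are open here. Which pairing has the narrower gap? The gap from the HOMO of partner A to the LUMO of partner B at B3LYP-D3(BJ)/def2-SVP, 7.7 eV, is larger than the gap from the HOMO of partner B to the LUMO of partner A at B3LYP-D3(BJ)/def2-SVP, 4.0 eV.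

As drawn, from left to right, this step is a [2+2] cycloaddition of a ketene with an alkyne to a cyclobutenone.

Now read the drawing atom by atom. In partner A, C4 carries the oxygen and is double-bonded to C7, and C7 carries both fluorines. In partner B, C1 carries a hydrogen and is triple-bonded to C9, and C9 carries a methylene group with the trimethylsilyl group on it. Two bonds form, C7-C1 and C4-C9. C7-C4 drops to a single bond and C9-C1 drops to a double bond. The product is a ring of four carbon atoms. Do the two new bonds grow at one pace, or does one of them run ahead? Where between the two ends of the path does the transition state lie? Which partner gives electrons, and what does bending each one cost?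

The optimised transition state has C7-C1 at 2.68 Å and C4-C9 at 1.89 Å at the transition state. Next come C7-C1 at 1.51 Å at the product end of the path and C4-C9 at 1.50 Å. To count progress in each bond, one convention comes in: the charges are IAO charges and the bond orders are of Wiberg's kind, in the IAO basis, at B3LYP-D3(BJ)/def2-SVP. C7-C1 has made 11% of its change in bond order at the transition state, and C4-C9 has made 39% of its change in bond order. Along the path C7-C1 lags behind C4-C9. The two forming bonds have made 25% of their change in bond order on average at the transition state, and the transition state is early. The path has a single stage.

Now the electrons, and the question of which partner gives them. Partner B has given up 0.25 e of charge at the transition state, and partner A has taken up 0.25 e of charge at the transition state.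

Next we turn to energies, and they need their own convention. Unless something else is named, an energy here is an electronic energy at ωB97M-V/def2-TZVP on geometries from B3LYP-D3(BJ)/def2-SVP in the gas phase and a barrier is counted from the separated molecules. What does it cost to bend each partner into the shape it has at the saddle point? The electronic distortion energy of partner B at B3LYP-D3(BJ)/def2-SVP in the gas phase, 4.5 kcal/mol, is smaller than that of partner A, 17.8 kcal/mol. The two bent partners then meet with an electronic interaction energy of -21.7 kcal/mol between the two distorted partners at the transition state at B3LYP-D3(BJ)/def2-SVP in the gas phase.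

How high is the barrier, then? In the calculation, one set of structures, the saddle point and the minima on both sides as optimised at B3LYP-D3(BJ)/def2-SVP, gives a barrier in electronic energy above the separated molecules in the gas phase of 4.8 kcal/mol at M06-2X/6-311+G(d,p), 6.1 kcal/mol at ωB97X-D/6-311+G(d,p) and 6.5 kcal/mol at ωB97M-V/def2-TZVP. And where does the step end? The calculation arrives at a reaction energy of -74.7 kcal/mol at ωB97M-V/def2-TZVP//B3LYP-D3(BJ)/def2-SVP in the gas phase, in electronic energy, between the separate, relaxed molecules of the two sides.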